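`[H]/[N:2]=[C:3](\C(C)(N)N)[C-:5]=[NH2+:4].[H][H]`

Two bonds have to be made and one broken in this addition: C5-Ha forms, N2-Hb forms, and Hb-Ha breaks. The substrate is `[H]/[N:2]=[C:3](\C(C)(N)N)[C-:5]=[NH2+:4]`, in which C5 carries a formal negative charge and N4 a formal positive one, while N2 is the nitrogen of an imine group whose carbon, C3, also bears the quaternary carbon with its methyl group and two amino groups. The second partner is dihydrogen, `[H][H]`. In the product, `CC(N)(N)/[C:3](=[CH:5]\[NH2:4])[NH2:2]`, each atom of dihydrogen has found a different home, Ha on carbon and Hb on nitrogen. Within the skeleton, C3-N2 and C5-N4 drop to single bonds and C3-C5 rises to a double bond, as the drawn structures show. The atoms C5, C3 and N2 make up a chain of three, and with Hb and Ha they close a ring of five atoms at the transition state.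

The drawing leaves several matters open. How high is the barrier to splitting dihydrogen across the two ends of this chain? Where along the path does the transition state lie? Does the path run in one stage or in several? How far has each of the three bonds come at given points of the path?

Two conventions are needed for what comes next. For the bonding descriptors, the charges are IAO charges and the bond orders are of Wiberg's kind, in the IAO basis. For the energies, unless something else is named, an energy here is an electronic energy at B3LYP-D3(BJ)/def2-SVP in the gas phase, and a barrier is counted from the complex of the two partners.

The place to begin is the reactant end of the path, and the things to look at there are the separations of Ha from C5 and of Hb from N2, alongside the bond within dihydrogen itself. The calculation gives that at 4% of the stretch of the path in which the bonds change the electronic energy at B3LYP-D3(BJ)/def2-SVP in the gas phase is 10.8 kcal/mol above the complex of the two partners, with C5-Ha at 2.12 Å (bond order 0.06), N2-Hb at 2.01 Å (0.06), Hb-Ha at 0.78 Å (0.89).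

On the number of stages, the calculation finds that the path has a single stage. As to the location of the summit, the transition state lies at 51% of the stretch of the path in which the bonds change. A separate criterion is available, and judged by how far the bond changes have come, the transition state is early.

For the height of that summit, the calculation gives a barrier of 17.7 kcal/mol in electronic energy above the complex of the two partners at B3LYP-D3(BJ)/def2-SVP in the gas phase. A single-point evaluation on the same geometries yields a barrier of 24.6 kcal/mol in electronic energy above the complex of the two partners at ωB97M-V/def2-TZVP//B3LYP-D3(BJ)/def2-SVP in the gas phase. The two values are set side by side, and what is shown is only that the estimate depends on the functional and basis chosen.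

The progress of each bond can be marked individually. For the bond of dihydrogen, Hb-Ha is half changed at 57% of the stretch of the path in which the bonds change. For the bond to carbon, C5-Ha is half changed at 63% of that stretch, and for the bond to nitrogen, N2-Hb is half changed at 68% of that stretch.

What remains is the product end, where the question is what is left of the contact between Hb and Ha and where the two hydrogen atoms stand relative to C5 and N2. The calculation gives that at 99% of the stretch of the path in which the bonds change the electronic energy at B3LYP-D3(BJ)/def2-SVP in the gas phase is -23.7 kcal/mol above the complex of the two partners, with C5-Ha at 1.17 Å (bond order 0.88), N2-Hb at 1.04 Å (0.85), Hb-Ha at 1.54 Å (0.03).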